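Start with what is drawn. The reactant `[H]/N=[C:2](/CN=C)[C:8](=[O:3])[NH2:5]` carries a primary amide: the carbon C8 bears the oxygen O3 as a carbonyl and the amino nitrogen N5. C8 is bonded directly to C2, which is itself an imine carbon with an N-H group on its nitrogen. The other substituent on C2 is a methylene group that leads on to a second imine, a terminal one. In the product `[H]/N=[C:2](/CN=C)[O:3][C-:8]=[NH2+:5]` the oxygen O3 stands between C2 and C8. To get there, C2-O3 forms and C8-C2 breaks. C8 is then left with only two neighbours, O3 and N5, and is drawn with a negative formal charge next to a positive one on N5. The three reacting atoms C2, O3 and C8 make up a three-membered ring at the transition state.

What would one say from the structures alone? The forecaster reasoned that an amide is traded for an imidate-type ester hanging on a divalent carbon, and that this should cost a great deal of energy. It thought that the amino group on C8 and the imine on C2 would ease the cost without making up for it. From a product expected to lie high, the forecaster inferred that the transition state would come late. It pictured the oxygen leaning over to C2 to build a bridged arrangement, and it expected the carbon-carbon bond to finish breaking only afterwards. The forecaster thought that both changes would still fall within a single stage. For the barrier, the forecaster reasoned that the cost of the reverse step should be added to the energy of the product.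

Now to the path itself. Two conventions are needed: energies are given in electronic energy at B3LYP-D3(BJ)/def2-SVP in the gas phase, unless something else is named, and a barrier is counted from the minimum at the reactant end of the path, and bond orders are Wiberg bond orders in the IAO basis.

The place to look is the triangle of C2, O3 and C8, with the oxygen on one side and the carbon-carbon bond on the other. In the calculation, at 25% of the stretch of the path in which the bonds change the electronic energy at B3LYP-D3(BJ)/def2-SVP in the gas phase is 65.0 kcal/mol above the minimum at the reactant end of the path, with C2-O3 at 1.71 Å (bond order 0.38), C8-C2 at 1.64 Å (0.74).

Where is the top of the climb? The transition state lies at 38% of the stretch of the path in which the bonds change. On the position of that saddle point, the blind forecast that the transition state would be late does not hold: judged by how far the bond changes have come, the transition state is central. The climb comes out as a barrier of 69.8 kcal/mol in electronic energy above the minimum at the reactant end of the path at B3LYP-D3(BJ)/def2-SVP in the gas phase. Single-point energies on the same geometries give a barrier of 68.2 kcal/mol in electronic energy above the minimum at the reactant end of the path at ωB97M-V/def2-TZVP//B3LYP-D3(BJ)/def2-SVP in the gas phase. Set against the height of the path's own barrier, the blind forecast of 58.0 kcal/mol for the barrier in electronic energy above the minimum at the reactant end of the path at B3LYP-D3(BJ)/def2-SVP in the gas phase was 11.8 kcal/mol too low.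

Which of the two bonds has come further at the top? The computed bond orders say that at the transition state, C8-C2 is less advanced than C2-O3. As to the sequence over the whole path, the blind forecast that C2-O3 would change before C8-C2 along the path has the numbers leaning in its favour: they put C2-O3 ahead, though not by enough on every measure for a firm call. The forecast that the path would run in one stage holds: along the path the bonds change in one stage.

What remains is the product end, where the thing to check is how the oxygen sits on C2 and how much is left between C8 and C2. There, at 99% of the stretch of the path in which the bonds change the electronic energy at B3LYP-D3(BJ)/def2-SVP in the gas phase is 50.4 kcal/mol above the minimum at the reactant end of the path, with C2-O3 at 1.41 Å (bond order 0.91), C8-C2 at 2.21 Å (0.03).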